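Let us begin at the reactant end of the path, where the bonds stand as drawn. Here is the reaction: `O=C1CC[N+:6](=[CH2:5])[N-:9]1.C[C:4]#[C:3]c1ccccc1F>>C[C:4]1=[C:3](c2ccccc2F)[N:9]2C(=O)CC[N:6]2[CH2:5]1`. As drawn, from left to right, this step is a 1,3-dipolar cycloaddition of an azomethine imine to an alkyne.

Take the left partner, `[CH2:5]=[N+:6]1CCC(=O)[N-:9]1`, and count its ring with me: five atoms. What do you find on that ring? N6 carries the formal positive charge and a double bond to C5, a methylene end outside the ring. N9, its neighbour, carries the formal negative charge and is bonded to the carbonyl carbon. Now the right partner, `C[C:4]#[C:3]c1ccccc1F`. C4 and C3 share a triple bond. C4 bears a methyl group, and C3 bears a phenyl ring with a fluorine on the ring carbon next to the point of attachment.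

Now read the right-hand side, `C[C:4]1=[C:3](c2ccccc2F)[N:9]2C(=O)CC[N:6]2[CH2:5]1`, and ask what has to happen. In this product, two five-membered rings share the nitrogen-nitrogen bond. C5-C4 forms, and N9-C3 forms. Two bonds form. C5-N6 drops to a single bond. C4-C3 is drawn as a double bond on the right, with the methyl group on C4 and the aryl ring on C3. N6 and N9 carry no formal charge there.

The drawing tells you which bonds change. It leaves open how high the climb is, where the transition state lies and in what order the bonds change. Two conventions come next. The level is B3LYP-D3(BJ)/def2-SVP in the gas phase, the energies are given in electronic energy and a barrier is counted from the complex of the two partners, unless something else is named, and by bond order is meant the Wiberg bond order in the IAO basis.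

Watch C5-C4 and N9-C3 now: 2% into the stretch of the path in which the bonds change, the electronic energy at B3LYP-D3(BJ)/def2-SVP in the gas phase stands at 8.5 kcal/mol above the complex of the two partners; C5-C4 is 2.61 Å long (bond order 0.07), N9-C3 is 2.74 Å long (0.04).

How high is the climb? The calculation gives a barrier that comes to 14.6 kcal/mol in electronic energy above the complex of the two partners at B3LYP-D3(BJ)/def2-SVP in the gas phase. Right beside it stands a barrier that comes to 19.0 kcal/mol in electronic energy above the complex of the two partners at ωB97M-V/def2-TZVP//B3LYP-D3(BJ)/def2-SVP in the gas phase.

Where does the transition state lie? The transition state comes at 28% of the stretch of the path in which the bonds change. The two forming bonds have made 27% of their change in bond order at the transition state, on average: by that measure (under 40% early, over 60% late) it is early; where it lies on the way, in per cent of the stretch, is another measure.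

Do the two new bonds change together or one after the other? Along the path C5-C4 changes before N9-C3. Place each bond on the stretch: C5-C4 is half changed at 33% of the stretch of the path in which the bonds change, and N9-C3 is half changed at 68% of that stretch.

Now look again at N9 and C3, with C5 and C4 beside them: 74% into the stretch of the path in which the bonds change, the electronic energy at B3LYP-D3(BJ)/def2-SVP in the gas phase stands at 7.1 kcal/mol below the complex of the two partners; C5-C4 is 1.56 Å long (bond order 0.93), N9-C3 is 1.94 Å long (0.61).

From the point at 74% of that stretch the energy has 37.5 kcal/mol yet to fall to the minimum at the product end of the path. The step comes out with a reaction energy of -44.6 kcal/mol in electronic energy between the minima at the two ends of the path at B3LYP-D3(BJ)/def2-SVP in the gas phase.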